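Groups first, as drawn: `Cl[C:6]([CH:9]=[C:1]=[O:2])=[O:4].CCO[C:10]#[CH:7]>>CCO[c:10]1[o:4][c:6](Cl)[cH:9][c:1](=[O:2])[cH:7]1`. In `[O:2]=[C:1]=[CH:9][C:6](=[O:4])Cl` chlorine sits on C6, which also carries O4 as its carbonyl oxygen, and C9 links C6 to the ketene carbon C1. In the alkyne `[CH:7]#[C:10]OCC` the ethoxy group sits on C10 and C7 carries hydrogen. The other member keeps the ketene and swaps that ethoxy group for chlorine, giving `[CH:7]#[C:10]Cl`. The one change sits directly on an atom that gains a bond: O4-C10 forms at C10, and C1-C7 forms at the other end of the alkyne. The product `CCOc1cc(=O)cc(Cl)o1` is a six-membered ring.

The forecaster reasoned that the ketene carbon C1 would be strongly electrophilic and that C7 would have to donate into it. An ethoxy group on C10 should push density onto C7, and it should stabilise cationic character at C10 as O4 approaches. The forecaster argued that chlorine would do far less on both counts. The forecaster reasoned that the difference in donor strength between the two groups would be large, and it expected the ethoxy member to have the lower barrier. It guessed a size for the barrier gap too.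

Energies are given in electronic energy at ωB97M-V/def2-TZVP//B3LYP-D3(BJ)/def2-SVP in the gas phase, unless something else is named, and a barrier is counted from the separated molecules. Now the barriers themselves. The blind forecast that the ethoxy member would have the lower barrier holds: the barrier in electronic energy above the separated molecules at ωB97M-V/def2-TZVP//B3LYP-D3(BJ)/def2-SVP in the gas phase for the chloro member, 24.0 kcal/mol, is higher than that for the ethoxy member, 6.8 kcal/mol. As for the size of the difference, the blind forecast of 7.0 kcal/mol for the gap by which the ethoxy member would lie below the other, both barriers taken in electronic energy above the separated molecules at ωB97M-V/def2-TZVP//B3LYP-D3(BJ)/def2-SVP in the gas phase, came out 10.2 kcal/mol too small. In the calculation, the barrier in electronic energy above the separated molecules at ωB97M-V/def2-TZVP//B3LYP-D3(BJ)/def2-SVP in the gas phase of the ethoxy member lies 17.2 kcal/mol below that of the chloro member.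

Now each transition state, bond by bond. By bond order is meant the Wiberg bond order in the IAO basis, at B3LYP-D3(BJ)/def2-SVP. The varied group stands on C10. The bond to ask about now is O4-C10. The share of its change in bond order that O4-C10 has made at the transition state of the chloro member, 8%, is larger than that at the transition state of the ethoxy member, 1%. At the other end of the alkyne, the bond to check is C1-C7. The share of its change in bond order that C1-C7 has made at the transition state of the chloro member, 47%, is larger than that at the transition state of the ethoxy member, 22%. Which bond stands further along within each member? At the transition state of the chloro member, C1-C7 is further along than O4-C10, and C1-C7 is further along than O4-C10 at the transition state of the ethoxy member. Taking O4-C10 and C1-C7 as a pair, the mean share of their change in bond order that the two forming bonds have made at the transition state of the chloro member, 27%, is larger than that at the transition state of the ethoxy member, 11%. How evenly do the bonds change? The synchronicity at the transition state of the ethoxy member, 0.05, is smaller than that at the transition state of the chloro member, 0.28. The transition state is early in both members.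

Then the end of the step, at the ring. For the two products, the reaction energy in electronic energy between the separate, relaxed molecules of the two sides at ωB97M-V/def2-TZVP//B3LYP-D3(BJ)/def2-SVP in the gas phase for the chloro member, -51.1 kcal/mol, is higher than that for the ethoxy member, -59.4 kcal/mol.

Does the share of change in C1-C7 go along with the barrier here?

In this pair the lower barrier in electronic energy above the separated molecules at ωB97M-V/def2-TZVP//B3LYP-D3(BJ)/def2-SVP in the gas phase goes with the smaller share of its change in bond order that C1-C7 has made at the transition state.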